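In `COC(=O)[C:2](C)=[N+:7]=[N-:1].C[C:8]#[C:4]Br>>COC(=O)[C@@:2]1(C)[N:7]=[N:1][C:8](C)=[C:4]1Br`, the groups on the reacting atoms can be read straight from the drawing: C2 carries a methyl group and a methyl ester group, C8 carries a methyl group, and C4 carries a bromine atom. No reacting atom bears a hydrogen. As drawn, from left to right, this step is a 1,3-dipolar cycloaddition of a diazo compound to an alkyne.

What is each molecule? The diazo compound `COC(=O)[C:2](C)=[N+:7]=[N-:1]` holds a chain of three atoms, C2, N7 and N1, joined by two double bonds as drawn, with a formal positive charge on N7 and a formal negative charge on N1. The carbonyl carbon of the ester group is bonded directly to C2. The alkyne `C[C:8]#[C:4]Br` has C8 and C4 joined by a triple bond, and each of these two carbons holds one substituent, so the two ends of the alkyne differ.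

Which end joins which? As drawn, the carbon with the ester group, C2, joins the carbon with the bromine atom, C4. The terminal nitrogen, N1, joins the carbon with the methyl group, C8.

Which bonds change? Two bonds form: C2-C4 and N1-C8. C2-N7 drops to a single bond. C4-C8 drops to a double bond. The N7-N1 bond is drawn double on both sides of the arrow.

What is new in the product? `COC(=O)[C@@:2]1(C)[N:7]=[N:1][C:8](C)=[C:4]1Br` is a five-membered ring of C2, N7, N1, C8 and C4, and it is drawn with no formal charges. C2 now bears four different groups and is drawn with a defined configuration.

Geometries from B3LYP-D3(BJ)/def2-SVP; on them electronic energies in the gas phase, barriers from the separated molecules. Between B3LYP-D3(BJ)/def2-SVP and ωB97M-V/def2-TZVP this step's barrier moves by +4.0 kcal/mol: from 13.7 kcal/mol to 17.7 kcal/mol. The class's own record, 226 steps computed alike: a median move of +3.7 kcal/mol, eight of ten from +2.8 kcal/mol to +6.4 kcal/mol: this step lies inside that span. A next step of this class computed alike: its barrier at B3LYP-D3(BJ)/def2-SVP plus the class's median, give or take 2.7 kcal/mol, is what to expect at ωB97M-V/def2-TZVP: it held in eight of ten or more of these steps. This step's own sum, 17.4 kcal/mol, misses its barrier at ωB97M-V/def2-TZVP by 0.3 kcal/mol: within the allowance.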